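Look at the reactant first, `C/[N:1]=[C:4](\c1cc(F)cc(F)c1)[O:2][c:8]1ccccc1`, and read off what sits on each reacting atom. N1 carries a methyl group and is joined by a double bond to C4. C4 carries a difluorophenyl ring and a single bond to O2. O2 in turn is bound to C8, the ipso carbon of an unsubstituted phenyl ring. Now take the product, `C[N:1]([C:4](c1cc(F)cc(F)c1)=[O:2])[c:8]1ccccc1`. What has moved? The phenyl ring has gone from oxygen to nitrogen. N1 now carries the methyl group, C8 and C4, and O2 stands on C4 as the oxygen of an amide carbonyl. Two bonds at C8 are therefore at stake: C8-N1 forms and C8-O2 breaks. Meanwhile O2-C4 rises to a double bond and C4-N1 drops to a single bond.

What can you say about this step with no computer at hand? A forecaster saw only these structures, so let us follow its thinking. The forecaster reasoned that the lone pair on N1 would have to add to C8. It reasoned that the migrating ring would have no substituent to help it take up negative charge, and it thought that the ring's sextet would be disrupted on the way. The forecaster thought that the difluorophenyl ring on C4 would slightly lower the nucleophilicity of N1, and that the methyl group would assist only marginally. The forecaster inferred a figure for the barrier from these costs. The forecaster pictured addition at C8 followed by expulsion of the oxygen leaving group, so it concluded that C8-N1 would change before C8-O2. A tetrahedral C8 would be required on the way, and the forecaster expected the transition state near the middle of the path. It expected one concerted stage with no plateau or hidden intermediate.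

Now walk the path from the reactant end toward the product end. Unless something else is named, an energy here is an electronic energy at B3LYP-D3(BJ)/def2-SVP in the gas phase, and a barrier is counted from the minimum at the reactant end of the path. The bond orders are of Wiberg's kind, in the IAO basis. What should you watch? Keep your eye on C8 and its two partners, N1 and O2. At 25% of the stretch of the path in which the bonds change the electronic energy at B3LYP-D3(BJ)/def2-SVP in the gas phase is 31.8 kcal/mol above the minimum at the reactant end of the path, with C8-N1 at 2.03 Å (bond order 0.21), C8-O2 at 1.53 Å (0.82).

Where does the top of the climb come? The transition state comes at 47% of the stretch of the path in which the bonds change. The blind forecast that the transition state would be central holds: judged by how far the bond changes have come, the transition state is central.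

How high is that top? The climb comes out as a 40.3 kcal/mol barrier in electronic energy above the minimum at the reactant end of the path at B3LYP-D3(BJ)/def2-SVP in the gas phase. Beside it stands a 41.2 kcal/mol barrier in electronic energy above the minimum at the reactant end of the path at ωB97M-V/def2-TZVP//B3LYP-D3(BJ)/def2-SVP in the gas phase. The blind forecast of 40.0 kcal/mol for the barrier in electronic energy above the minimum at the reactant end of the path at B3LYP-D3(BJ)/def2-SVP in the gas phase lies 0.3 kcal/mol under the calculated value and counts as a hit.

Next, step over the saddle point toward the product end and look at C8 again. At 51% of the stretch of the path in which the bonds change the electronic energy at B3LYP-D3(BJ)/def2-SVP in the gas phase is 39.8 kcal/mol above the minimum at the reactant end of the path, with C8-N1 at 1.80 Å (bond order 0.57), C8-O2 at 1.74 Å (0.50).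

Do the two bonds at C8 change together, or one after the other? C8-N1 reaches half of its change at 47% of the stretch of the path in which the bonds change, and C8-O2 reaches half of its change at 52% of that stretch. The blind forecast that C8-N1 would change before C8-O2 along the path stays open: the calculation does not settle it.

What remains is the shape of the whole path: the forecast that the path would run in one stage holds: the path runs in one stage.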